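`CC(C)(C)[C:8]1=[C:9](C)[CH2:4][C:3](=[O:2])[CH2:6]1>>CC(C)(C)[C:8]([C:9](C)=[CH2:4])=[CH2:6].[C-:3]#[O+:2]`

`C[C:9]1=[C:8](c2ncco2)[CH2:6][C:3](=[O:2])[CH2:4]1>>C[C:9]([C:8](c1ncco1)=[CH2:6])=[CH2:4].[C-:3]#[O+:2]`

The two reactions drawn here belong to one class: read from left to right, each is a cheletropic loss of carbon monoxide from a cyclic ketone to a diene.

Same in both, the tert-butyl member and the oxazol-2-yl member: the reactant is a five-membered cyclic ketone with one double bond in the ring and a methyl group on one of the two alkene carbons. Going round the ring, C3 carries O2 as the carbonyl, C4 and C6 are the methylene carbons on either side of it, and C8 and C9 are the alkene carbons, with C4 bonded to C9 and C6 bonded to C8. The methyl group sits on C9. Two bonds break, C6-C3 and C4-C3, and no new bond forms. C6-C8 rises to a double bond, C9-C4 rises to a double bond, C3-O2 rises to a triple bond, and C8-C9 drops to a single bond. The one change between the two reactions is the group on C8: tert-butyl in the tert-butyl member, and in the oxazol-2-yl member an oxazole ring bonded through its carbon between nitrogen and oxygen. C8 itself loses no bond to a neighbour; it is bonded directly to C6, an atom that loses its bond to C3. The products are carbon monoxide, from C3 and O2, and an open-chain diene with C4 and C6 as its methylene ends.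

All barriers here are electronic energies from one level, B3LYP-D3(BJ)/def2-SVP; which barrier is the lower is said only for gaps over 1.0 kcal/mol; the zero of both barriers is the reactant at its lowest located minimum; each structure is the one optimised in the gas phase, and the solvent model is laid on it by a single point.

In the gas phase the barrier is 58.2 kcal/mol for the tert-butyl member and 56.8 kcal/mol for the oxazol-2-yl member: the two lie 1.4 kcal/mol apart, and the oxazol-2-yl member has the lower barrier.

In a conductor-like polarizable continuum model of acetonitrile, the tert-butyl member has a barrier of 60.6 kcal/mol and the oxazol-2-yl member one of 59.3 kcal/mol; the gap is 1.3 kcal/mol, and the lower barrier is the oxazol-2-yl member's.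

With the change of medium the tert-butyl member's barrier moves by +2.4 kcal/mol and the oxazol-2-yl member's by +2.5 kcal/mol; with its sign, as the oxazol-2-yl member's barrier less the tert-butyl member's, the gap reads -1.4 kcal/mol and then -1.3 kcal/mol: a move of 0.1 kcal/mol.

For the 320 pairs counted in this class, which 264 reactions make up, by size, the median move is 2.0 kcal/mol for a barrier and 0.3 kcal/mol for a gap, and eight gaps of ten move by 0.6 kcal/mol or less; counted over the 131 pairs whose gap is called in the gas phase: the same order in the conductor-like model of acetonitrile in 116, the other order in none, too close to call in 15; the count holds this pair too.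

For a further pair of this class, take the gap in the gas phase as the estimate of the gap in the conductor-like model of acetonitrile, usually to within 0.6 kcal/mol; a barrier by itself moves by 2.0 kcal/mol in the median, at least twice as far as a gap (0.3 kcal/mol); how true the continuum model is lies outside these numbers.

Here the gap moves by 0.1 kcal/mol and so lies within the 0.6 kcal/mol that eight of ten keep; and the order stands: the lower barrier is the oxazol-2-yl member's in the gas phase and in the conductor-like model of acetonitrile.

How often such an estimate holds was counted on some computed cases of the class; for further cases it may hold less often.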